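On seeing `O=c1o[cH:2][c:1](C(F)(F)F)[cH:9][cH:3]1.CC(=O)[C:5]#[CH:8]>>CC(=O)[C:5]1=[CH:8][C@H:2]2OC(=O)[C@@H:3]1[CH:9]=[C:1]2C(F)(F)F`, the forecaster thought the six-membered lactone ring on the left would make a poor diene.

The step drawn here, read from left to right, is a Diels-Alder reaction of a 2-pyrone with an alkyne.

Partner A is `O=c1[cH:3][cH:9][c:1](C(F)(F)F)[cH:2]o1`, which bears C1, C2, C3 and C9, and partner B is `[CH:8]#[C:5]C(C)=O`, which bears C5 and C8.

What can be read off the drawing before anything is judged? C1 bears the trifluoromethyl group, C2 stands next to the ring oxygen, and C3 stands next to the lactone carbonyl carbon. C9 links C3 to C1. C5 bears the acetyl group, and C8 is the terminal carbon of the triple bond. Two bonds must form, C3-C5 and C2-C8, while C5-C8 drops to a double bond, and the result is a bicyclic lactone.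

How high is the climb, and what has to be paid for it? The forecaster reasoned that the ring would give up its conjugation with the lactone and that this would cost energy. It expected an alkyne to be a more reluctant partner than an alkene. The forecaster thought the trifluoromethyl group on C1 would drain electron density from the diene and make a poor pairing with the alkyne. The acetyl group on C5 should help by lowering the acceptor orbital of the alkyne, but the forecaster concluded that the costs would outweigh that help. It expected a barrier above that of an ordinary cyclic diene.

How would the two forming bonds differ? The forecaster mistakenly reasoned that the ring oxygen would make C2 the more nucleophilic end of the diene, when in fact it makes the far end, C3, the more nucleophilic one. On that premise the forecaster expected C2 to pair with C8, the electron-poor end of the alkyne. The forecaster expected C2-C8 to be the shorter forming bond at the transition state, since C5 should be less electrophilic than C8. It guessed a length for each of the two.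

And where along the path should the saddle point lie? The forecaster inferred from the cost of activation that the transition state would be central.

Now each of these questions needs its number. Which lengths does the saddle point have? The optimised structure has C2-C8 at 2.05 Å at the transition state. The forecast of 2.15 Å for C2-C8 is 0.10 Å longer than the calculated value and counts as a hit.

What of the other forming bond? The same structure has C3-C5 at 2.44 Å. The forecast of 2.45 Å for C3-C5 is 0.01 Å longer than the calculated value and counts as a hit.

What do such lengths mean without a yardstick? The yardstick comes from the product, with C2-C8 at 1.52 Å at the product end of the path and C3-C5 at 1.53 Å.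

What does it cost to reach the saddle point? The terms have to be fixed at this stage: barriers are counted from the complex of the two partners; unless something else is named they are given in enthalpy, in the gas phase, at B3LYP-D3(BJ)/def2-TZVP//B3LYP-D3(BJ)/def2-SVP.

What does each partner pay to change its shape? The calculation assigns 21.1 kcal/mol of electronic energy to distort partner A into its transition-state shape at B3LYP-D3(BJ)/def2-SVP in the gas phase. Partner B needs 11.0 kcal/mol of electronic energy to distort partner B into its transition-state shape at B3LYP-D3(BJ)/def2-SVP in the gas phase.

What comes back once the distorted partners meet? The answer is an electronic interaction energy of -18.2 kcal/mol between the two distorted partners at the transition state at B3LYP-D3(BJ)/def2-SVP in the gas phase.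

On the simplest footing, the climb comes out as a barrier of 14.0 kcal/mol in electronic energy above the separated molecules at B3LYP-D3(BJ)/def2-SVP in the gas phase.

One figure remains to be known, the one that answers the question about the climb. The computed value is a barrier of 22.6 kcal/mol in enthalpy above the complex of the two partners at B3LYP-D3(BJ)/def2-TZVP//B3LYP-D3(BJ)/def2-SVP in the gas phase. The blind forecast of 27.0 kcal/mol for the barrier in enthalpy above the complex of the two partners at B3LYP-D3(BJ)/def2-TZVP//B3LYP-D3(BJ)/def2-SVP in the gas phase lies 4.4 kcal/mol over the calculated value.

And what of the step as a whole? It carries a reaction energy in enthalpy between the minima at the two ends of the path at B3LYP-D3(BJ)/def2-TZVP//B3LYP-D3(BJ)/def2-SVP in the gas phase that comes to -26.5 kcal/mol.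

The last question needs a measure of bonding, and that measure has to be defined. By bond order is meant the Wiberg bond order in the IAO basis, by charge the IAO charge, at B3LYP-D3(BJ)/def2-SVP.

How much of each new bond exists at the saddle point? The structure has a C2-C8 bond order of 0.42 at the transition state and a C3-C5 bond order of 0.23.

And the bonds that were already there? The same structure has a C5-C8 bond order of 2.41, a C3-C9 bond order of 1.44 and a C1-C2 bond order of 1.29. Beside them stands a C9-C1 bond order of 1.41.

A bond order alone still leaves open how much of the whole journey each forming bond has covered. C2-C8 has made 42% of its change in bond order, and C3-C5 has made 24% of its change in bond order.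

On average the two forming bonds stand at 33% of their change in bond order.

The blind forecast that the transition state would be central does not hold: the transition state is early. On the same geometries the more reliable ωB97M-V/def2-TZVP puts this step's reaction energy about 8 kcal/mol lower than B3LYP-D3(BJ)/def2-TZVP does, which would make it about -34 kcal/mol in enthalpy.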